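In `Br[C:7]#[N+:3][O-:1].C[Si](C)(C)[C:6](C)=[CH2:9]>>C[Si](C)(C)[C@:6]1(C)[C:7](Br)=[N:3][O:1][CH2:9]1`, C7 carries a bromine atom and is bound to N3, and N3 is bound to O1. Formal charges stand on N3, plus, and on O1, minus. On the other molecule, C6 carries a methyl group and a trimethylsilyl group, and C9 is a methylene end.

Which bonds have to change? C7-C6 and O1-C9 form, and they close a ring of five atoms: C6, C7, N3, O1 and C9. C6-C9 drops to a single bond, and C7-N3 drops from a triple to a double bond.

The step drawn here, read from left to right, is a 1,3-dipolar cycloaddition of a nitrile oxide to an alkene.

How high is the saddle point between these molecules? And which number does "the barrier" stand for, when one saddle point can be quoted in several ways? A convention comes before any number. The level is ωB97M-V/def2-TZVP//B3LYP-D3(BJ)/def2-SVP in the gas phase, the energies are given in electronic energy and a barrier is counted from the separated molecules, unless something else is named. In the calculation, the transition state of this step stands at a 10.8 kcal/mol barrier at ωB97M-V/def2-TZVP//B3LYP-D3(BJ)/def2-SVP in the gas phase, in electronic energy, above the separated molecules.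

What happens to that number once the vibrations enter? Zero-point energy is the vibrational energy that a molecule holds even in its lowest vibrational state. With that term, the computed saddle point stands at an 11.5 kcal/mol barrier at ωB97M-V/def2-TZVP//B3LYP-D3(BJ)/def2-SVP in the gas phase, in electronic energy with zero-point energy, above the separated molecules. At B3LYP-D3(BJ)/def2-SVP in the gas phase, electronic energy with zero-point energy in place of electronic energy moves the barrier, counted from the separated molecules, by 0.7 kcal/mol: the two values count as about the same.

Does enthalpy move the number any further? The step has a 10.7 kcal/mol barrier at ωB97M-V/def2-TZVP//B3LYP-D3(BJ)/def2-SVP in the gas phase, in enthalpy, above the separated molecules. At B3LYP-D3(BJ)/def2-SVP in the gas phase, enthalpy in place of electronic energy moves the barrier, counted from the separated molecules, by 0.1 kcal/mol: the two values count as about the same.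

And free energy? Here the step has a 24.0 kcal/mol barrier at ωB97M-V/def2-TZVP//B3LYP-D3(BJ)/def2-SVP in the gas phase, in free energy (harmonic, 1 atm), above the separated molecules. Taken as a shift, at B3LYP-D3(BJ)/def2-SVP in the gas phase, free energy (harmonic, 1 atm) in place of electronic energy raises the barrier, counted from the separated molecules, by 13.2 kcal/mol.

How much hangs on the treatment of the low modes? That treatment leaves the saddle point with a 24.1 kcal/mol barrier at ωB97M-V/def2-TZVP//B3LYP-D3(BJ)/def2-SVP in the gas phase, in free energy (low modes after Grimme, 1 atm), above the separated molecules. At B3LYP-D3(BJ)/def2-SVP in the gas phase, free energy (low modes after Grimme, 1 atm) in place of electronic energy raises the barrier, counted from the separated molecules, by 13.3 kcal/mol.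

What does the standard state do? Changing it gives the step a 22.1 kcal/mol barrier at ωB97M-V/def2-TZVP//B3LYP-D3(BJ)/def2-SVP in the gas phase, in free energy (harmonic, 1 M), above the separated molecules. The same change on the other treatment of the low modes gives a 22.2 kcal/mol barrier at ωB97M-V/def2-TZVP//B3LYP-D3(BJ)/def2-SVP in the gas phase, in free energy (low modes after Grimme, 1 M), above the separated molecules. At B3LYP-D3(BJ)/def2-SVP in the gas phase, free energy (low modes after Grimme, 1 M) in place of electronic energy raises the barrier, counted from the separated molecules, by 11.4 kcal/mol.

Where does the path end, once the ring stands closed? The step has a -53.5 kcal/mol reaction energy at ωB97M-V/def2-TZVP//B3LYP-D3(BJ)/def2-SVP in the gas phase, in electronic energy, between the minima at the two ends of the path. The path has a -44.9 kcal/mol reaction energy at B3LYP-D3(BJ)/def2-SVP in the gas phase, in electronic energy, between the minima at the two ends of the path.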